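The drawn structures come first: `CC(=O)[C@H]([C@H]1Oc2cc(O)cc(O)c2C[C@@H]1O)[CH2:5].COC(=O)[CH:7]=[CH2:8]>>COC(=O)[CH:7][CH2:8][CH2:5][C@H](C(C)=O)[C@H]1Oc2cc(O)cc(O)c2C[C@@H]1O`.

In the substrate, C5 is a methylene carbon with an unpaired electron. Its one neighbour is a carbon that bears an acetyl group and a ring carbon next to the ring oxygen. In the methyl acrylate, C7 carries the ester group and one hydrogen, and C8 is the methylene end of the double bond.

In kind, the step is an addition of a carbon radical to an alkene bearing an acceptor group.

Which bonds change? C5-C8 is the new bond. C8-C7 becomes single. Nothing breaks as drawn, and in the product C7 carries the unpaired electron, beside the ester group.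

How far apart are the two joining carbons at the saddle point, and how much has the alkene bond stretched? In the reactant the double bond shows C8-C7 at 1.32 Å at the start of the path. The optimised transition state has a C5-C8 distance of 2.31 Å in the transition state and C8-C7 at 1.35 Å at the transition state.

What do the two bonds look like once the step is done? They stand at C5-C8 at 1.54 Å at the path's end and C8-C7 at 1.48 Å in the path's last minimum.

How high is the step, and where does it finish? For what comes next, gas-phase free energy (1 atm, 298 K, low modes after Grimme) is meant, measured from the partners' complex. A neural network potential named OrbMol v2 gave geometries and energies. The step has a barrier of 7.3 kcal/mol. It closes with a -22.9 kcal/mol reaction energy, from the first minimum to the last. The barrier is counted from one conformer and arrangement of the partners, and a lower one may exist. The potential mimics ωB97M-V in def2-TZVPD.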